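At the reactant end of the path stand two molecules, and the drawing of the step is the one thing to start from: `C/[N+:1]([CH2-:6])=[CH:4]\C.CCOC(=O)C[C:8]#[CH:5]>>CCOC(=O)C[C:8]1=[CH:5][CH2:6][N:1](C)[C@@H:4]1C`.

As drawn, from left to right, this step is a 1,3-dipolar cycloaddition of an azomethine ylide to an alkyne.

Take the first molecule, `C/[N+:1]([CH2-:6])=[CH:4]\C`, and check it atom by atom. N1 carries the positive formal charge. It has a double bond to C4, a single bond to C6 and a methyl group. C6 carries the negative formal charge, and C4 bears a methyl group of its own. The second molecule, `CCOC(=O)C[C:8]#[CH:5]`, has a triple bond between C8 and C5. C5 is the terminal carbon with its hydrogen. C8 bears a methylene group, and that methylene is joined to the carbonyl carbon of an ethyl ester group.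

The drawing demands two new bonds: C4-C8 and C6-C5. The other side of the drawing is `CCOC(=O)C[C:8]1=[CH:5][CH2:6][N:1](C)[C@@H:4]1C`. Its ring has five atoms: N1, C4, C8, C5 and C6. C4-N1 drops to a single bond. C8-C5 is drawn as a double bond in that ring, where the reactant has a triple bond. The formal charges on N1 and C6 are gone, and C4 is a stereocentre.

A drawing gives connections alone, and the rest has to come from the calculation. Any number needs its terms named. By bond order is meant the Wiberg bond order in the IAO basis. Unless something else is named, barriers are counted from the complex of the two partners and given in electronic energy, in the gas phase, at B3LYP-D3(BJ)/def2-SVP.

Where does the transition state lie? 20% of the stretch of the path in which the bonds change lies before the transition state.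

Take the two forming bonds, C4-C8 and C6-C5: how long are they at that point, and what bond order do they carry? 20% of the way along the stretch of the path in which the bonds change, the electronic energy at B3LYP-D3(BJ)/def2-SVP in the gas phase lies 2.0 kcal/mol above the complex of the two partners; C4-C8 measures 2.63 Å (bond order 0.16), C6-C5 measures 2.52 Å (0.19).

How high is the barrier? The climb comes out as a 2.0 kcal/mol barrier at B3LYP-D3(BJ)/def2-SVP in the gas phase, in electronic energy, above the complex of the two partners, and as a 3.0 kcal/mol barrier at ωB97M-V/def2-TZVP//B3LYP-D3(BJ)/def2-SVP in the gas phase, in electronic energy, above the complex of the two partners.

How far have the two forming bonds come at the transition state, judged by bond order? Early or late is judged here by the bond orders: on average the two forming bonds have come 15% of their way at the transition state (early under 40%, late over 60%), which makes it early; the place on the way, in per cent of the stretch, is a second measure. Along the path the bonds change in one stage.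

C5 and C8 are the carbons of the triple bond, and C4 and C6 are the atoms they meet. What do C4-C8 and C6-C5 measure at the next point worth checking? 98% of the way along the stretch of the path in which the bonds change, the electronic energy at B3LYP-D3(BJ)/def2-SVP in the gas phase lies 66.4 kcal/mol below the complex of the two partners; C4-C8 measures 1.71 Å (bond order 0.90), C6-C5 measures 1.58 Å (0.97).

The point at 98% of that stretch is not the path's end: its energy stands 12.1 kcal/mol above the minimum at the product end of the path. The calculation gives a reaction energy of -78.5 kcal/mol at B3LYP-D3(BJ)/def2-SVP in the gas phase, in electronic energy, between the minima at the two ends of the path.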